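`C#C[c:6]1[cH:3]cn[nH:1]1`

Look at the drawn structures with me, and look at what sits on or next to the reacting atoms. Every member of this series is a five-membered ring with two adjacent nitrogens. N1 carries a hydrogen, C6 is bonded to N1, and C3 is the ring carbon on the other side of C6. C3 carries the hydrogen H3. The one thing that varies is the group on C6. Take the ethynyl member as the pattern: `C#C[c:6]1[cH:3]cn[nH:1]1>>C#C[C@@H:6]1[C+:3]=C[N-][NH:1]1`.

Which bonds must change? H3 leaves C3 and lands on the neighbouring carbon. C3-H3 breaks. C6-H3 forms. The three atoms C3, H3 and C6 make up a ring of three atoms at the transition state, with the hydrogen bridging the two carbons. In the product as drawn, C6 holds four substituents: N1, C3, the former H3 and the variable group. C3 is drawn with a positive formal charge, and the ring nitrogen that bore no hydrogen is drawn with a negative one.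

Now the members. The ethynyl member starts from `C#C[c:6]1[cH:3]cn[nH:1]1`, the amino member from `N[c:6]1[cH:3]cn[nH:1]1`, the methyl member from `C[c:6]1[cH:3]cn[nH:1]1` and the hydrogen member from `[cH:3]1cn[nH:1][cH:6]1`. Where does the varied group stand relative to the action? Directly on C6, the atom that takes up H3, and one bond away from C3, the atom that gives it up. You can sort the members by the atom that joins the group to C6. In the ethynyl and methyl members it is a carbon, in the amino member a nitrogen with a lone pair, and in the hydrogen member there is only a hydrogen. The ring of three atoms is common to all four.

What would you guess from the structures alone? A forecaster who saw no number tried this. The forecaster reasoned that two things should count: how much conjugation between group and ring would be given up when C6 becomes saturated, and how well the group would tolerate the electron deficiency developing around C3 and C6. The forecaster thought that methyl would forfeit next to nothing and would feed some density into the three-centre region, so that it should come lowest. The hydrogen member was expected to come next, as the plain reference with neither effect. The forecaster argued that the ethynyl group would give up some conjugation and would also pull density from a centre turning cationic, so that its barrier should lie above that of the bare ring. The forecaster held that the amino group would stabilise the starting ring most strongly through its lone pair, and that this donation would be switched off at a saturated C6. It reasoned that the lone pair could not reach C3 through a saturated carbon, so that the amino member should come highest.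

Before any energy, the convention: what follows is electronic energy at ωB97M-V/def2-TZVP on geometries from B3LYP-D3(BJ)/def2-SVP in the gas phase wherever nothing else is named, with each barrier counted from the minimum at the reactant end of the path. How widely do the four barriers spread? This level of theory gives a range of 5.0 kcal/mol between the lowest and the highest value of the barrier in the series. With the geometry method itself the calculation gives a range of 6.2 kcal/mol between the lowest and the highest value of the barrier in electronic energy above the minimum at the reactant end of the path at B3LYP-D3(BJ)/def2-SVP in the gas phase in the series.

What else changes from member to member? Begin with the energy of the product end. At this level you find, in rising order of the reaction energy in electronic energy between the minima at the two ends of the path at ωB97M-V/def2-TZVP//B3LYP-D3(BJ)/def2-SVP in the gas phase: the hydrogen member, 76.4 kcal/mol; the methyl member, 77.9 kcal/mol; the amino member, 79.4 kcal/mol; the ethynyl member, 83.3 kcal/mol.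

Next, where does the hydrogen stand at the saddle point? For the ethynyl member the calculated geometry shows that C6-H3 at the transition state of the ethynyl member, 1.18 Å, is shorter than C3-H3, 1.58 Å. The amino member has 1.16 Å for C6-H3 and 1.64 Å for C3-H3 at the transition state of the amino member. The methyl member has 1.18 Å for C6-H3 and 1.55 Å for C3-H3 at the transition state of the methyl member, and for the bare ring you find 1.19 Å for C6-H3 and 1.53 Å for C3-H3 at the transition state of the hydrogen member.

How far have the bonds themselves come? One definition is needed here: by bond order is meant the Wiberg bond order in the IAO basis, at B3LYP-D3(BJ)/def2-SVP. By that count, on average the two forming and breaking bonds stand at 79% of their change in bond order at the transition state of the ethynyl member. In the same terms, on average the two forming and breaking bonds stand at 83% of their change in bond order at the transition state of the amino member. Then, on average the two forming and breaking bonds stand at 76% of their change in bond order at the transition state of the methyl member, and on average the two forming and breaking bonds stand at 73% of their change in bond order at the transition state of the hydrogen member. On the position of the saddle point along the path, the calculation finds that the transition state is late in all four members.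

Does one of the two bonds run off on its own? For the ethynyl case the bond orders say that at the transition state of the ethynyl member, C3-H3 and C6-H3 are about equally far along, and the calculation gives a synchronicity of 0.98 at the transition state of the ethynyl member. The bare ring comes with a synchronicity of 0.97 at the transition state of the hydrogen member.

That leaves the ranking of the barriers: the blind forecast that the barriers would rise in the order the methyl member, the hydrogen member, the ethynyl member and the amino member does not hold: in rising order of the barrier in electronic energy above the minimum at the reactant end of the path at ωB97M-V/def2-TZVP//B3LYP-D3(BJ)/def2-SVP in the gas phase: the methyl member, 79.9 kcal/mol, and the hydrogen member, 80.1 kcal/mol, and the amino member, 80.8 kcal/mol, about the same; the ethynyl member, 84.9 kcal/mol.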